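Start with the groups that sit on and next to the reacting atoms, and read them off the reaction as drawn: `COC(OC)/[CH:6]=[CH:1]\[O:4][CH2:8][C:5]#[CH:7]>>COC(OC)[C@@H:6]([CH:7]=[C:5]=[CH2:8])[CH:1]=[O:4]`. As drawn, from left to right, this step is a propargyl Claisen-type [3,3]-sigmatropic rearrangement to an allene. What do you see on the left? C6 and C1 share a carbon-carbon double bond. C6 carries one hydrogen and a carbon bearing two methoxy groups, and that carbon has none of the bonds that change. C1 carries one hydrogen and O4. O4 is an ether oxygen, and its second bond goes to C8, a methylene carbon. C8 is joined to C5, and C5 shares a triple bond with C7, which carries one hydrogen and closes the chain.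

Which bonds change? Take the chain atom by atom with me: C6, C1, O4, C8, C5, C7. C6 and C7 stand at its two ends, and that is where the new bond lies: C6-C7 forms. Near the middle of the chain, O4-C8 breaks. Now the four remaining bonds. C1-O4 rises to a double bond. C8-C5 rises to a double bond. C6-C1 drops to a single bond. C5-C7 drops to a double bond.

How many atoms take part? Count them and you have six: at the saddle point, the reacting atoms form a ring of six atoms.

What is new in the product, `[CH2:8]=[C:5]=[CH:7][C@@H:6]([CH:1]=[O:4])C(OC)OC`? C6 is drawn as a stereocentre and now bears four different groups: its hydrogen, the carbon with the two methoxy groups, the aldehyde carbon C1, and C7, the end of the allene that carries a hydrogen. The other end of the allene is the methylene carbon C8.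

In this class one molecule passes through the saddle point; level, geometries and harmonic frequencies: B3LYP-D3(BJ)/def2-SVP, gas phase; both barriers count from the reactant at its lowest located minimum. Zero-point energy is what a molecule's vibrations keep at absolute zero; a barrier takes in its change from starting point to saddle point. The barrier goes from 25.7 kcal/mol in electronic energy to 24.1 kcal/mol with zero-point energy: by -1.6 kcal/mol. Over 177 counted reactions of the class: a median of -1.8 kcal/mol, -2.0 kcal/mol to -1.1 kcal/mol for four in five. What to try on a further reaction of the class: take off 1.8 kcal/mol, allow a margin of 0.7 kcal/mol; at least four cases in five stayed inside that. 25.7 kcal/mol less 1.8 kcal/mol leaves 23.9 kcal/mol; computed: 24.1 kcal/mol; the gap, 0.2 kcal/mol, lies inside the margin.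

How often such an estimate holds was counted on some computed cases of the class; for further cases it may hold less often.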